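Let us put the step on the board: `o1c(nnc1SC)-c1cccc(NC(=S)[NH:9][CH2:4]CO)c1.c1cccc2c1C([N:5]([O:3])C2=O)=O>>n1nc(oc1-c1cc(NC([NH:9][CH:4]CO)=S)ccc1)SC.O=C1c2c(cccc2)C([N:5]1[OH:3])=O`. Look at C4 in the substrate. It carries H4 and one further hydrogen, it is bonded to N9 of the thiourea, and its remaining neighbour is a carbon bearing the hydroxyl group. In the phthalimide oxyl, O3 is bonded to N5, the ring nitrogen flanked by the two carbonyl groups. Comparing the two sides, we see that H4-O3 forms and C4-H4 breaks. As drawn, the step is a hydrogen atom transfer to the phthalimide N-oxyl radical.

What would one expect from these structures? The forecaster was shown the drawings, the changing bonds, the method and the questions, and no number. The forecaster thought that the oxyl radical should be electrophilic, and that polar charge transfer from the electron-rich carbon next to nitrogen should lower the barrier. The forecaster reasoned that some attraction between the two partners should be lost at the saddle point, and that this should raise the barrier. The forecaster pictured a nearly symmetric transition state with the hydrogen past the midpoint. It expected H4-O3 to be the shorter of the two bonds there, since an oxygen-hydrogen bond should be inherently shorter than a carbon-hydrogen bond.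

Now we turn to the transition state. The optimised structure shows lengths of 1.30 Å for H4-O3 and 1.28 Å for C4-H4 in the transition state. On H4-O3, the guess of 1.21 Å for H4-O3 is 0.09 Å shorter than the calculated value. The forecast of 1.30 Å for C4-H4 is 0.02 Å longer than the calculated value.

We also want the bonds beside the reacting atoms. For the substrate's side we write down an N9-C4 distance of 1.45 Å at the reactant end, an N9-C4 distance of 1.39 Å in the transition structure and an N9-C4 distance of 1.37 Å in the path's last minimum. For the partner's side we write down an N5-O3 distance of 1.25 Å at the start of the path, an N5-O3 distance of 1.34 Å in the transition structure and an N5-O3 distance of 1.36 Å at the product end.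

How high is the climb? Barriers are counted from the partners' complex, in gas-phase electronic energy. OrbMol v2 (a neural network potential) supplied coordinates and energies. The potential stands in for ωB97M-V/def2-TZVPD. Electronic energies were corrected by a small network trained on similar steps at the potential's target DFT level. The climb comes out as a barrier of 29.8 kcal/mol. The blind forecast of 13.0 kcal/mol for the barrier lies 16.8 kcal/mol under the calculated value. On the far side of the barrier stands an energy of reaction of 5.3 kcal/mol from one end of the path to the other, where the products stay together as one complex. The barrier is counted from a single conformer and arrangement of the partners, and a lower one may exist. The electronic energies hold no zero-point energy, and a hydrogen moves in this step. The drawing leaves out a hydrogen bond from the former H4 to a ring nitrogen, present at the end. Not drawn is a hydrogen bond at the end, from a hydrogen on nitrogen that stays on its atom to a carbonyl oxygen (two bonds from N5).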